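`[CH2:9]=[CH2:7].C1CC1[C:3](=[O:4])[O:8][OH:5]>>[CH2:9]1[CH2:7][O:5]1.C1CC1[C:3]([OH:4])=[O:8]`

`FC(F)(F)C(F)(F)[CH:7]=[CH2:9].C1CC1[C:3](=[O:4])[O:8][OH:5]>>FC(F)(F)C(F)(F)[C@@H:7]1[CH2:9][O:5]1.C1CC1[C:3]([OH:4])=[O:8]`

The two reactions drawn here belong to one class: read from left to right, each is an epoxidation of an alkene by a peracid (the Prilezhaev reaction).

The single change between the two structures stands on C7: in the hydrogen member C7 carries a hydrogen atom, and in the pentafluoroethyl member a pentafluoroethyl group takes its place. That group is bonded directly to C7 through its difluoromethylene carbon, which in turn carries a trifluoromethyl group. C7 is one of the two alkene carbons that gain a bond to oxygen, so the group sits on a reacting atom. The alkene of the hydrogen member is ethylene, and that of the pentafluoroethyl member is a terminal alkene; C9 is a methylene end in both. Both members use one peracid, peroxycyclopropanecarboxylic acid. Its C3 carries the cyclopropane ring, is double-bonded to O4 and single-bonded to O8, and O8 is bonded to O5, which bears H5. In both members C9-O5 and C7-O5 form, and C9-C7 drops to a single bond, so a three-membered ring of C9, C7 and O5 closes. O5-O8 breaks and O5-H5 breaks, and H5-O4 forms. C3-O4 drops to a single bond, and O8-C3 rises to a double bond. The carboxylic acid product is cyclopropanecarboxylic acid, with the former H5 on O4 and O8 as its carbonyl oxygen. The hydrogen member gives the parent epoxide, oxirane; the pentafluoroethyl member gives the oxirane that bears the pentafluoroethyl group on ring carbon C7.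

Either member's barrier starts from the separated molecules; all barriers here are electronic energies in the gas phase; no structure is optimised anew for either level: the geometries are those of B3LYP-D3(BJ)/def2-SVP; at 1.0 kcal/mol or less a gap counts as too close to call.

The barriers at B3LYP-D3(BJ)/def2-SVP are 15.9 kcal/mol for the hydrogen member and 17.8 kcal/mol for the pentafluoroethyl member; the hydrogen member's is the lower by 1.9 kcal/mol.

At ωB97M-V/def2-TZVP the calculation gives 26.3 kcal/mol for the hydrogen member and 29.7 kcal/mol for the pentafluoroethyl member, a gap of 3.4 kcal/mol with the hydrogen member as the lower.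

From B3LYP-D3(BJ)/def2-SVP to ωB97M-V/def2-TZVP the hydrogen member's barrier moves by +10.4 kcal/mol and the pentafluoroethyl member's by +11.9 kcal/mol; the gap between the two, counted as the pentafluoroethyl member's barrier less the hydrogen member's, changes from +1.9 kcal/mol to +3.4 kcal/mol, by 1.5 kcal/mol.

Among 474 counted pairs that 397 reactions of the class form, 11.5 kcal/mol is the median size of a barrier's move and 0.7 kcal/mol that of a gap's; eight of ten gaps move by 1.3 kcal/mol or less; of the 354 pairs with a called gap at B3LYP-D3(BJ)/def2-SVP the order is the same at ωB97M-V/def2-TZVP for 334, the other way round for 2 and too close to call for 18; this pair is one of those counted.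

If a further pair of this class is in question, the gap at ωB97M-V/def2-TZVP is estimated as the gap at B3LYP-D3(BJ)/def2-SVP, plus or minus 1.3 kcal/mol in eight cases of ten; a single barrier is another matter: its median move, 11.5 kcal/mol, is at least twice the gap's, 0.7 kcal/mol; what is counted is what the change of level does to a pair's gap, not the error of either level.

This pair's gap moves by 1.5 kcal/mol, beyond the allowance of 1.3 kcal/mol; the hydrogen member has the lower barrier at B3LYP-D3(BJ)/def2-SVP and at ωB97M-V/def2-TZVP alike: the order holds.

How often such an estimate holds was counted on some computed cases of the class; for further cases it may hold less often.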